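What is the barrier for the ring of `COC[C@H:6]1[CH:3]=[CH:9][CH2:2][C:7](=O)[O:5]1` to split into `C=C/C=C/COC` and carbon dioxide, and which number does "the barrier" name?

The reactant is a six-membered lactone ring. C6 carries a methoxymethyl group and is bonded to the ring oxygen O5. C2 is an unsubstituted methylene between C9 and the carbonyl carbon C7, and C3 and C9 share the ring's double bond. In the step C2-C7 breaks and C6-O5 breaks. C2-C9 and C3-C6 each rise to a double bond, O5-C7 rises to a double bond, and C9-C3 drops to a single bond.

From these structures the forecaster pictured a concerted retro-cycloaddition, the reverse of a Diels-Alder addition of carbon dioxide to a diene. It reasoned that the substitution was light, so the barrier should stay close to that of the parent system. The forecaster thought carbon dioxide a poor dienophile, and it expected both breaking bonds to stretch before the conjugation of the diene and the second carbon-oxygen pi bond were gained. For the reaction energy the forecaster reasoned that two sigma bonds would be traded for two pi bonds. It judged that the strong sigma bonds of the ring would still leave the fragmentation uphill in electronic energy.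

Now to the calculation. Energies are given in electronic energy at ωB97M-V/def2-TZVP//B3LYP-D3(BJ)/def2-SVP in the gas phase, unless something else is named, and a barrier is counted from the reactant at its lowest located minimum. The calculation gives a barrier in electronic energy above the reactant at its lowest located minimum at ωB97M-V/def2-TZVP//B3LYP-D3(BJ)/def2-SVP in the gas phase that comes to 42.1 kcal/mol. The blind forecast of 36.0 kcal/mol for the barrier in electronic energy above the reactant at its lowest located minimum at ωB97M-V/def2-TZVP//B3LYP-D3(BJ)/def2-SVP in the gas phase lies 6.1 kcal/mol under the calculated value.

The kind of energy comes next. With zero-point energy included, the figure is a barrier in electronic energy with zero-point energy above the reactant at its lowest located minimum at ωB97M-V/def2-TZVP//B3LYP-D3(BJ)/def2-SVP in the gas phase that comes to 39.6 kcal/mol. The thermal correction brings a barrier in enthalpy above the reactant at its lowest located minimum at ωB97M-V/def2-TZVP//B3LYP-D3(BJ)/def2-SVP in the gas phase that comes to 39.8 kcal/mol. The free energy of activation is the free energy of the saddle point minus that of the reactant, the quantity that enters the rate of the step. Here the climb stands as a barrier in free energy (harmonic, 1 atm) above the reactant at its lowest located minimum at ωB97M-V/def2-TZVP//B3LYP-D3(BJ)/def2-SVP in the gas phase that comes to 39.7 kcal/mol. Put as a shift, going from electronic energy to free energy (harmonic, 1 atm) at B3LYP-D3(BJ)/def2-SVP in the gas phase lowers the barrier, counted from the reactant at its lowest located minimum, by 2.4 kcal/mol. The treatment of low modes yields a barrier in free energy (low modes after Grimme, 1 atm) above the reactant at its lowest located minimum at ωB97M-V/def2-TZVP//B3LYP-D3(BJ)/def2-SVP in the gas phase that comes to 39.5 kcal/mol. With the standard state changed as well, the value is a barrier in free energy (low modes after Grimme, 1 M) above the reactant at its lowest located minimum at ωB97M-V/def2-TZVP//B3LYP-D3(BJ)/def2-SVP in the gas phase that comes to 39.5 kcal/mol.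

The count can also start elsewhere: the path itself yields a barrier in electronic energy above the minimum at the reactant end of the path at ωB97M-V/def2-TZVP//B3LYP-D3(BJ)/def2-SVP in the gas phase that comes to 40.1 kcal/mol.

The last question concerns the two ends of the step. They are separated by a 3.9 kcal/mol reaction energy in electronic energy between the separate, relaxed molecules of the two sides at ωB97M-V/def2-TZVP//B3LYP-D3(BJ)/def2-SVP in the gas phase. The blind forecast of 8.0 kcal/mol for the reaction energy in electronic energy between the separate, relaxed molecules of the two sides at ωB97M-V/def2-TZVP//B3LYP-D3(BJ)/def2-SVP in the gas phase lies 4.1 kcal/mol over the calculated value.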